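What happens in this step, and how high is its barrier: `O=[C:6]1[O:10][C@H:7]2[CH:11]=[CH:3][C@:9]1(Cl)[CH:4]=[C:5]2c1ccccn1>>O=[C:6]=[O:10].Cl[c:9]1[cH:3][cH:11][cH:7][c:5](-c2ccccn2)[cH:4]1`?

Two bonds have to break, C9-C6 and C7-O10. As drawn, from left to right, this step is a retro-Diels-Alder loss of carbon dioxide from the bicyclic adduct of a 2-pyrone and an alkyne. The reactant is a bicycle with two bridgehead atoms, C7 and C9, held together by three bridges of two atoms each. One bridge is C11 and C3, joined by a double bond, with C11 bonded to C7 and C3 bonded to C9. The second is C5 and C4, also joined by a double bond, with C5 bonded to C7 and C4 bonded to C9. The third is an ester bridge: O10 is bonded to C7, C6 is bonded to C9, and C6 carries a carbonyl oxygen beside its single bond to O10. C9 bears a chlorine atom, C7 bears a hydrogen atom, and C5 bears a pyridine ring, joined through the carbon next to the ring nitrogen. The breaking of C9-C6 and C7-O10 detaches the whole third bridge from the bicycle. O10-C6 rises to a double bond, and C6, now bound to its two oxygens alone, is the carbon of carbon dioxide. The six remaining carbons form a benzene ring, in which C9 holds the chlorine and C5 the pyridine ring, with C4 between them.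

The two barriers told here count from the reactant at its lowest located minimum; in this class one molecule passes through the saddle point; all at B3LYP-D3(BJ)/def2-SVP in the gas phase, the geometries and harmonic frequencies too. The zero-point energy is the vibrational energy left at absolute zero; the saddle point's share less the starting point's is added to the electronic barrier. With zero-point energy the barrier of this step reads 14.2 kcal/mol, in electronic energy 15.9 kcal/mol: they differ by the correction, -1.7 kcal/mol. In the 356 steps counted for this class the median correction is -1.7 kcal/mol, four in five from -1.9 kcal/mol to -1.5 kcal/mol; this step's correction lies inside that range. An estimate for a further step of the class: its electronic barrier with 1.7 kcal/mol taken off, give or take 0.2 kcal/mol; at least four counted steps in five bear that out. Here: 14.2 kcal/mol with the median correction, 14.2 kcal/mol by the calculation: 0.0 kcal/mol apart, inside the margin.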